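Read the drawing and trust nothing else yet: the reaction is `C[c:2]1[n:8][n:11][cH:1][n:7][n:4]1.CS[C:3]#[C:9]C>>CS[C:3]1=[C:9](C)[C@:2]2(C)[N:8]=[N:11][C@H:1]1[N:7]=[N:4]2`.

The step drawn here, read from left to right, is a Diels-Alder reaction of an azine with an alkyne.

What sits where? In the six-membered ring of `C[c:2]1[n:8][n:11][cH:1][n:7][n:4]1`, N8 and N11 stand side by side, as do N7 and N4, and a ring carbon lies between the two pairs on either side. C2 carries a methyl group, with N4 and N8 as its ring neighbours. C1 carries a hydrogen, with N7 and N11 as its ring neighbours. In `C[C:9]#[C:3]SC`, a triple bond joins C3 and C9. C3 carries the sulfur of a methylthio group, and C9 carries a methyl group.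

Two bonds form: C2-C9 and C1-C3. The drawing therefore joins the methyl-bearing ring carbon to the methyl-bearing alkyne carbon, and the hydrogen-bearing ring carbon to the sulfur-bearing alkyne carbon. In `CS[C:3]1=[C:9](C)[C@:2]2(C)[N:8]=[N:11][C@H:1]1[N:7]=[N:4]2`, C2 and C1 are linked by three bridges of two atoms each: N8 and N11, N4 and N7, C9 and C3. Each of these three pairs is drawn with a double bond. The sulfur stays on C3 with its methyl group, the methyl group stays on C9, and the hydrogen stays on C1. The drawing vouches for connections alone.

A word on terms: unless something else is named, an energy here is an electronic energy at B3LYP-D3(BJ)/def2-SVP in the gas phase and a barrier is counted from the complex of the two partners. Charges are IAO charges and bond orders are Wiberg bond orders in the IAO basis.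

Take the pairs C2 and C9, C1 and C3. What separates them at the opening of the stretch in which the bonds change? The point at 2% of the stretch of the path in which the bonds change has an electronic energy at B3LYP-D3(BJ)/def2-SVP in the gas phase of 15.1 kcal/mol above the complex of the two partners, with 2.65 Å for C2-C9 (bond order 0.06), 2.65 Å for C1-C3 (0.05).

Where does the transition state lie? The transition state lies at 42% of the stretch of the path in which the bonds change.

How high is that saddle point? The calculation gives a 25.3 kcal/mol barrier in electronic energy above the complex of the two partners at B3LYP-D3(BJ)/def2-SVP in the gas phase. Beside it stands a 26.7 kcal/mol barrier in electronic energy above the complex of the two partners at ωB97M-V/def2-TZVP//B3LYP-D3(BJ)/def2-SVP in the gas phase.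

And the pair C2-C9 and C1-C3: how much of their change is done at that saddle point? The two forming bonds have made 30% of their change in bond order at the transition state, on average: by that measure (under 40% early, over 60% late) it is early; where it lies on the way, in per cent of the stretch, is another measure. The path runs in one stage.

Back to the same two pairs of atoms. What separates them at the close of the stretch? The point at 100% of the stretch of the path in which the bonds change has an electronic energy at B3LYP-D3(BJ)/def2-SVP in the gas phase of 18.8 kcal/mol below the complex of the two partners, with 1.60 Å for C2-C9 (bond order 0.94), 1.54 Å for C1-C3 (0.97). At 100% of that stretch the path is not yet at its end: the energy there lies 10.0 kcal/mol above the minimum at the product end of the path. Between the two minima stands a reaction energy that comes to -28.8 kcal/mol in electronic energy between the minima at the two ends of the path at B3LYP-D3(BJ)/def2-SVP in the gas phase.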